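A: Two bonds have to break in `C[C@H]1[C@H](C(F)(F)F)[C@@H:4]2[N:9]=[N:6][C@@:8]1(C)[N:2]=[N:5]2>>C[C@H]1[C@H](C(F)(F)F)[CH:4]=[N:9][N:6]=[C:8]1C.[N:5]#[N:2]`: C8-N2 and N5-C4. Between atoms that start apart, no bond forms. N2-N5 rises to a triple bond, C8-N6 and C4-N9 each rise to a double bond, and N9-N6 drops to a single bond.

B: Read me the starting bicycle. What joins C4 and C8?

A: Three bridges: N9 and N6 on one side, N5 and N2 on another, and two ring carbons on the third. The carbon next to C4 bears the trifluoromethyl group, and the carbon next to C8 bears a methyl group. C8 carries a methyl group of its own.

B: And what is left once N2 and N5 have gone?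

A: They leave as `N#N`. The remaining atoms make up `C[C:8]1=[N:6][N:9]=[CH:4][C@@H](C(F)(F)F)[C@@H]1C`, a six-membered ring of C4, N9, N6, C8 and the two ring carbons.

B: The step drawn here, read from left to right, is a retro-Diels-Alder loss of dinitrogen from the bicyclic adduct of an azine and an alkene.

A: The saddle point and the minima on both sides were optimised at B3LYP-D3(BJ)/def2-SVP in the gas phase. Every other level here is a single point on those geometries.

B: How high is the barrier at that level, what does the step release, and how far do those numbers differ elsewhere?

A: Barriers are counted from the reactant at its lowest located minimum; unless something else is named they are given in electronic energy, in the gas phase, at B3LYP-D3(BJ)/def2-SVP. The calculation gives a 9.4 kcal/mol barrier in electronic energy above the reactant at its lowest located minimum at B3LYP-D3(BJ)/def2-SVP in the gas phase. For the step as a whole, it has a -32.6 kcal/mol reaction energy in electronic energy between the separate, relaxed molecules of the two sides at B3LYP-D3(BJ)/def2-SVP in the gas phase.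

B: Take the next level. What comes out there?

A: On those geometries there is a 9.1 kcal/mol barrier in electronic energy above the reactant at its lowest located minimum at B3LYP/def2-SVP//B3LYP-D3(BJ)/def2-SVP in the gas phase. The step itself carries a -37.9 kcal/mol reaction energy in electronic energy between the separate, relaxed molecules of the two sides at B3LYP/def2-SVP//B3LYP-D3(BJ)/def2-SVP in the gas phase. In electronic energy in the gas phase, the change from B3LYP-D3(BJ)/def2-SVP to B3LYP/def2-SVP//B3LYP-D3(BJ)/def2-SVP moves the barrier, counted from the reactant at its lowest located minimum, by 0.3 kcal/mol, which counts as about the same.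

B: Now the remaining level. What are its two numbers?

A: On the same geometries there is a 12.1 kcal/mol barrier in electronic energy above the reactant at its lowest located minimum at ωB97M-V/def2-TZVP//B3LYP-D3(BJ)/def2-SVP in the gas phase. The step carries a -35.7 kcal/mol reaction energy in electronic energy between the separate, relaxed molecules of the two sides at ωB97M-V/def2-TZVP//B3LYP-D3(BJ)/def2-SVP in the gas phase.

B: And the shift in the barrier?

A: In electronic energy in the gas phase, the change from B3LYP-D3(BJ)/def2-SVP to ωB97M-V/def2-TZVP//B3LYP-D3(BJ)/def2-SVP raises the barrier, counted from the reactant at its lowest located minimum, by 2.7 kcal/mol.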